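`O=[N+]([O-])c1ccc([C:5]#[N+:2][CH2-:9])cc1.CC(=O)[C:7]#[CH:4]`

Notes to self, starting with what sits on the reacting atoms. On one partner, C5 carries a para-nitrophenyl ring and is triple-bonded to N2, N2 carries a formal positive charge, and C9 is a methylene end with a formal negative charge. On the other partner, C7 carries an acetyl group, C4 carries one hydrogen, and the two are joined by a triple bond.

The reaction with its labels: `O=[N+]([O-])c1ccc([C:5]#[N+:2][CH2-:9])cc1.CC(=O)[C:7]#[CH:4]>>CC(=O)[C:7]1=[CH:4][C:5](c2ccc([N+](=O)[O-])cc2)=[N:2][CH2:9]1`.

The step drawn here, read from left to right, is a 1,3-dipolar cycloaddition of a nitrile ylide to an alkyne.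

The left side holds two separate molecules: the nitrile ylide `[CH2-][N+]#Cc1ccc([N+](=O)[O-])cc1` and the alkyne `C#CC(C)=O`, a ketone with the triple bond directly on its carbonyl carbon. The right side is one molecule, `CC(=O)C1=CC(c2ccc([N+](=O)[O-])cc2)=NC1`. It contains a five-membered ring of four carbons and one nitrogen, with the nitrophenyl ring and the acetyl group as its substituents.

Two bonds form: C5-C4 and C9-C7. C5-C4 links the aryl-bearing carbon to the carbon with the hydrogen, and C9-C7 links the methylene carbon to the acetyl-bearing carbon. No bond between labelled atoms is gone. C5-N2 is drawn triple on the left and double on the right, and C4-C7 is drawn the same way. The new ring has its two double bonds on either side of C5-C4, and C9 is its one carbon with only single bonds. N2 and C9 are formally neutral in the product.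

The energies are electronic, in the gas phase; both levels are run on one set of geometries, from B3LYP-D3(BJ)/def2-SVP; by reaction energy is meant the difference between the separate, relaxed molecules of the two sides.

This step's reaction energy reads -99.0 kcal/mol at B3LYP-D3(BJ)/def2-SVP and -101.9 kcal/mol at ωB97M-V/def2-TZVP: the reaction energy shifts by -2.9 kcal/mol.

Over 296 counted steps of this class, the same change of level shifts the reaction energy by -2.9 kcal/mol in the median, by -4.5 kcal/mol to -2.2 kcal/mol in eight of ten; this step is among those counted and lies inside that span.

Given a further step of the class, the class's rule gives its reaction energy at ωB97M-V/def2-TZVP as the one at B3LYP-D3(BJ)/def2-SVP less 2.9 kcal/mol; the margin is 1.6 kcal/mol, as far as that span reaches from the median; what the margin covers is the shift's spread among the counted steps, not the error of either level.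

Worked on this step, -99.0 kcal/mol less 2.9 kcal/mol makes -101.9 kcal/mol: the value at ωB97M-V/def2-TZVP, to the tenth.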